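The bonds to be made and broken can be read from the labelled reaction, `CC[C:9]#[N+:5][O-:3].O=C1CC[CH:8]=[C:4]1Br>>CC[C:9]1=[N:5][O:3][C@H:8]2CCC(=O)[C@@:4]12Br`. As drawn, from left to right, this step is a 1,3-dipolar cycloaddition of a nitrile oxide to an alkene. Two bonds form, C9-C4 and O3-C8, and no pair of bonded atoms comes apart. One molecule on the left is the nitrile oxide: C9 is triply bonded to N5, N5 carries a formal positive charge, and O3 carries a formal negative charge. An ethyl group stands on C9. The other molecule on the left is a cyclopentenone, a five-membered ring ketone with its C4-C8 double bond next to the carbonyl group. The bromine stands on C4, the alkene carbon joined to the carbonyl carbon, and C8 carries a hydrogen. The right side holds one molecule. The new C9-C4 bond ties the nitrile oxide carbon to the bromine-bearing carbon, and the new O3-C8 bond ties the oxygen to the other alkene carbon. C9-N5 drops to a double bond, and C4-C8 drops to a single bond. N5 and O3 carry no formal charge in the product. The atoms C9, N5, O3, C8 and C4 make up a new five-membered ring, which shares C4-C8 with the carbocycle. In the product C4 is a quaternary carbon bearing the bromine, and the drawing defines the configuration at C4 and C8. The geometries, the harmonic frequencies and the energies all come from one level, B3LYP-D3(BJ)/def2-SVP in the gas phase; in this class two molecules become one; the two reaction energies told here are taken between the separate, relaxed molecules of the two sides, as the product side's energy less the reactant side's. This step's reaction energy: -40.3 kcal/mol in electronic energy, -36.9 kcal/mol with zero-point energy; the correction is +3.4 kcal/mol. The correction is a change in zero-point energy, the energy that every vibration keeps even at absolute zero: two molecules end as one, so free motion has turned into further vibrations, and the product side holds more zero-point energy. Leaving the class aside and counting all 22,029 computed steps in which two molecules become one, none larger than 28 non-hydrogen atoms, around a median of +4.5 kcal/mol, four in five of the corrections lie from +3.4 kcal/mol to +5.6 kcal/mol; a step of an unknown class can go by this: add 4.5 kcal/mol to its electronic reaction energy, give or take 1.1 kcal/mol. That count is mostly of cycloadditions, though, and a whole class of any kind can lie outside its margin. +3.8 kcal/mol is the median correction of 1,539 counted steps of this one class; four in five of them lie from +3.0 kcal/mol to +4.6 kcal/mol; this step's own correction lies inside that range. For a further step of the class: add 3.8 kcal/mol to its electronic reaction energy to obtain the one with zero-point energy; margin 0.8 kcal/mol (how far that range reaches from its median); such a margin covers the correction alone and says nothing of how accurate either reaction energy is. Here the rule by the count of molecules yields -35.8 kcal/mol and the calculation -36.9 kcal/mol: a gap of 1.1 kcal/mol, inside that rule's margin of 1.1 kcal/mol. By the class's median, -40.3 kcal/mol plus 3.8 kcal/mol, the estimate for this step is -36.5 kcal/mol: a gap of 0.4 kcal/mol to the computed -36.9 kcal/mol, inside the class's margin of 0.8 kcal/mol; of the two the class's rule lands nearer.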